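The bonds to be made in `N#CC[N:8]=[N+:2]=[N-:6].CS[C:5]#[C:4]C>>CS[c:5]1[n:8](CC#N)[n:2][n:6][c:4]1C` are N8-C5 and N6-C4, both new, and no bond breaks outright, while C5-C4, a triple bond as drawn, and N2-N6 go down in order. The step drawn here, read from left to right, is a 1,3-dipolar cycloaddition of an azide to an alkyne.

N8 is the azide nitrogen bonded to the methylene carbon that carries the cyano group, and it forms the new bond to C5, the alkyne carbon that carries the sulfur with its methyl group. N6, the opposite end of the azide, forms the new bond to C4, which carries a methyl group. N2 stays between them. The drawn product is a five-membered ring of three nitrogen atoms and two carbon atoms.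

One saddle point lies between the separated molecules and that ring. How high is it? Does "the barrier" stay one number when the kind of energy is changed, and how far does it move when the geometries are kept and the level of theory is changed?

Throughout this discussion, what follows is electronic energy at ωB97M-V/def2-TZVP on geometries from B3LYP-D3(BJ)/def2-SVP in the gas phase wherever nothing else is named, with each barrier counted from the separated molecules. For this saddle point the calculation gives an 18.9 kcal/mol barrier in electronic energy above the separated molecules at ωB97M-V/def2-TZVP//B3LYP-D3(BJ)/def2-SVP in the gas phase.

That bare electronic energy is the bottom rung of a ladder of quantities. With zero-point energy included, the step has a 19.6 kcal/mol barrier in electronic energy with zero-point energy above the separated molecules at ωB97M-V/def2-TZVP//B3LYP-D3(BJ)/def2-SVP in the gas phase. The next rung brings a 19.2 kcal/mol barrier in enthalpy above the separated molecules at ωB97M-V/def2-TZVP//B3LYP-D3(BJ)/def2-SVP in the gas phase. The same two rungs can also be compared at the level that supplied the geometries. Going from electronic energy to electronic energy with zero-point energy at B3LYP-D3(BJ)/def2-SVP in the gas phase moves the barrier, counted from the separated molecules, by 0.7 kcal/mol, which counts as about the same. Going from electronic energy to enthalpy at B3LYP-D3(BJ)/def2-SVP in the gas phase moves the barrier, counted from the separated molecules, by 0.3 kcal/mol, which counts as about the same.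

The free energy of activation is the difference in Gibbs free energy between the transition state and the separated reactants in their chosen standard state. The harmonic rung brings a 32.2 kcal/mol barrier in free energy (harmonic, 1 atm) above the separated molecules at ωB97M-V/def2-TZVP//B3LYP-D3(BJ)/def2-SVP in the gas phase. Going from electronic energy to free energy (harmonic, 1 atm) at B3LYP-D3(BJ)/def2-SVP in the gas phase raises the barrier, counted from the separated molecules, by 13.3 kcal/mol. Two further choices enter at this point, the treatment of the low modes and the standard state. The low-mode treatment on its own gives a 32.9 kcal/mol barrier in free energy (low modes after Grimme, 1 atm) above the separated molecules at ωB97M-V/def2-TZVP//B3LYP-D3(BJ)/def2-SVP in the gas phase. The standard state on its own gives a 30.3 kcal/mol barrier in free energy (harmonic, 1 M) above the separated molecules at ωB97M-V/def2-TZVP//B3LYP-D3(BJ)/def2-SVP in the gas phase. With both choices applied, the step has a 31.0 kcal/mol barrier in free energy (low modes after Grimme, 1 M) above the separated molecules at ωB97M-V/def2-TZVP//B3LYP-D3(BJ)/def2-SVP in the gas phase. Going from electronic energy to free energy (low modes after Grimme, 1 M) at B3LYP-D3(BJ)/def2-SVP in the gas phase raises the barrier, counted from the separated molecules, by 12.1 kcal/mol.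

What remains is the level of theory, with the structures held fixed. The barrier in electronic energy above the separated molecules in the gas phase, always with the saddle point and the minima on both sides as optimised at B3LYP-D3(BJ)/def2-SVP, comes to 13.1 kcal/mol at B3LYP-D3(BJ)/def2-SVP, 19.3 kcal/mol at B3LYP/6-31G(d), 13.2 kcal/mol at PBE0-D3(BJ)/def2-SVP and 18.9 kcal/mol at ωB97M-V/def2-TZVP. Two of these levels can be set directly against the one that supplied the geometries. Set against B3LYP-D3(BJ)/def2-SVP, B3LYP/6-31G(d)//B3LYP-D3(BJ)/def2-SVP raises the barrier, counted from the separated molecules, by 6.3 kcal/mol, both in electronic energy in the gas phase. Set against B3LYP-D3(BJ)/def2-SVP, PBE0-D3(BJ)/def2-SVP//B3LYP-D3(BJ)/def2-SVP moves the barrier, counted from the separated molecules, by 0.2 kcal/mol, which counts as about the same, both in electronic energy in the gas phase.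

Where does the step lead? The step has a reaction energy of -66.7 kcal/mol in electronic energy between the minima at the two ends of the path at B3LYP-D3(BJ)/def2-SVP in the gas phase. The path has a reaction energy of -68.7 kcal/mol in electronic energy between the minima at the two ends of the path at ωB97M-V/def2-TZVP//B3LYP-D3(BJ)/def2-SVP in the gas phase.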